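Let us begin with what we can read off the board. Here is the azide, `O=S(=O)(c1ccccc1)[N:8]=[N+:4]=[N-:6]`. The benzenesulfonyl group sits on N8, N4 is the middle nitrogen of the chain, and N6 at the other end of the chain carries no group at all. Here is the alkyne, `C[C:5]#[CH:2]`. C5 bears the methyl group and C2 bears a single hydrogen. So each partner has one substituted end and one bare end, and two ways exist of laying the nitrogen chain across the triple bond.

One way is `O=S(=O)(c1ccccc1)[N:8]=[N+:4]=[N-:6].C[C:5]#[CH:2]>>C[c:5]1[n:6][n:4][n:8](S(=O)(=O)c2ccccc2)[cH:2]1`. Here N8-C2 forms and N6-C5 forms, and the methyl-bearing carbon meets the bare terminal nitrogen. We call this the substituted carbon at terminal nitrogen path. Its product is `Cc1cn(S(=O)(=O)c2ccccc2)nn1`, with the sulfonyl-bearing nitrogen beside the ring carbon that holds the hydrogen. The other way is `O=S(=O)(c1ccccc1)[N:8]=[N+:4]=[N-:6].C[C:5]#[CH:2]>>C[c:5]1[n:8](S(=O)(=O)c2ccccc2)[n:4][n:6][cH:2]1`. Now N8-C5 forms and N6-C2 forms, and the methyl-bearing carbon meets the sulfonyl-bearing nitrogen. This is the substituted carbon at substituted nitrogen path. Its product is `C[c:5]1[cH:2][n:6][n:4][n:8]1S(=O)(=O)c1ccccc1`, where the methyl group and the sulfonyl group stand on neighbouring ring atoms. Both paths use the same atoms, N8, N4, N6, C5 and C2, and in both the transition state holds them in a ring of five atoms.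

What would one say from these drawings alone? The forecaster reasoned that the sulfonyl group would make the azide an electron-poor partner and that the methyl group would leave the alkyne mildly electron-rich. It reasoned that the filled orbital of the alkyne should interact with the empty orbital of the azide. The forecaster mistakenly expected the empty orbital to be concentrated on N8, though in an azide that orbital is larger on the terminal nitrogen, N6, and it expected the filled orbital to have its large lobe on C2. It argued from that mistaken premise that pairing large lobe with large lobe would join N8 to C2 and N6 to C5. The forecaster thought that the other arrangement would bring the sulfonyl group and the methyl group uncomfortably close in the transition state. The forecaster expected that the substituted carbon at terminal nitrogen path would have the lower barrier, and it judged that a definite gap would separate the two paths.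

Now the energies: here the level is ωB97M-V/def2-TZVP//B3LYP-D3(BJ)/def2-SVP in the gas phase, energies are told in electronic energy and a barrier is measured from the separated molecules, save where something else is named. On the order of the two paths, the blind forecast that the substituted carbon at terminal nitrogen path would have the lower barrier does not hold: the barrier in electronic energy above the separated molecules at ωB97M-V/def2-TZVP//B3LYP-D3(BJ)/def2-SVP in the gas phase on the substituted carbon at terminal nitrogen path, 20.4 kcal/mol, is higher than that on the substituted carbon at substituted nitrogen path, 19.2 kcal/mol. As for the size of the gap, the blind forecast of 1.8 kcal/mol for the gap by which the substituted carbon at terminal nitrogen path would lie below the other, both barriers taken in electronic energy above the separated molecules at ωB97M-V/def2-TZVP//B3LYP-D3(BJ)/def2-SVP in the gas phase, came out 3.0 kcal/mol too large.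

For the pair as computed, the barrier in electronic energy above the separated molecules at ωB97M-V/def2-TZVP//B3LYP-D3(BJ)/def2-SVP in the gas phase of the substituted carbon at terminal nitrogen path lies 1.2 kcal/mol above that of the substituted carbon at substituted nitrogen path. The substituted carbon at substituted nitrogen path is favoured over the substituted carbon at terminal nitrogen path, of the paths computed. For comparison, the barrier in electronic energy above the separated molecules at B3LYP-D3(BJ)/def2-SVP in the gas phase on the substituted carbon at terminal nitrogen path, 14.7 kcal/mol, is higher than that on the substituted carbon at substituted nitrogen path, 12.7 kcal/mol. What of the two products we drew? The reaction energy in electronic energy between the separate, relaxed molecules of the two sides at ωB97M-V/def2-TZVP//B3LYP-D3(BJ)/def2-SVP in the gas phase on the substituted carbon at substituted nitrogen path, -65.0 kcal/mol, and that on the substituted carbon at terminal nitrogen path, -65.5 kcal/mol, are about the same.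

With these heights on the board, we go to the saddle points and ask how each new bond stands there. The charges are IAO charges and the bond orders are of Wiberg's kind, in the IAO basis, at B3LYP-D3(BJ)/def2-SVP. The transition state is early in both paths. We take the substituted carbon at terminal nitrogen path and its two new bonds. In this structure, N8-C2 stands at 23% of its change in bond order at the transition state of the substituted carbon at terminal nitrogen path, and N6-C5 stands at 22% of its change in bond order. At the transition state of the substituted carbon at terminal nitrogen path, N8-C2 and N6-C5 are about equally far along. We move over to the substituted carbon at substituted nitrogen path, where the two nitrogen ends have swapped their carbon partners. Here N8-C5 stands at 18% of its change in bond order at the transition state of the substituted carbon at substituted nitrogen path, and N6-C2 stands at 26% of its change in bond order.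

Next we look at where the charge sits in the two saddle points, atom by atom along the new bonds. We start with the terminal nitrogen: the charge on N6 at the transition state of the substituted carbon at substituted nitrogen path, -0.10 e, and that at the transition state of the substituted carbon at terminal nitrogen path, -0.12 e, are about the same. On the alkyne carbons, the substituted carbon at terminal nitrogen path has -0.20 e on C2 at the transition state of the substituted carbon at terminal nitrogen path and -0.03 e on C5. The substituted carbon at substituted nitrogen path has -0.23 e on C2 at the transition state of the substituted carbon at substituted nitrogen path and 0.05 e on C5. That leaves the nitrogen that bears the sulfonyl group: the charge on N8 at the transition state of the substituted carbon at terminal nitrogen path, -0.43 e, is more positive than that at the transition state of the substituted carbon at substituted nitrogen path, -0.48 e. Does the charge on N8 at the transition state go along with the barrier here? In this pair the lower barrier in electronic energy above the separated molecules at ωB97M-V/def2-TZVP//B3LYP-D3(BJ)/def2-SVP in the gas phase goes with the more negative charge on N8 at the transition state.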